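Let us put the step on the board: `N[C:6](N)=[N:8]O.C/[CH:3]=[CH:9]\N>>C[CH:3]1[C:6](N)(N)[N:8](O)[CH:9]1N`.

The forecaster reasoned that this was a formal cycloaddition. It pictured an enamine double bond adding across the carbon-nitrogen double bond of a hydroxyguanidine. Before we follow that thought, we read the drawing itself. C3 carries the methyl group and C9 carries an amino group. C6 carries two amino groups and N8 carries a hydroxyl group. C3-C6 forms and C9-N8 forms, so C3, C6, N8 and C9 close a ring of four atoms in the product. In the same step C9-C3 drops to a single bond, and C6-N8 drops to a single bond as well.

Now back to the forecaster's line of thought. The forecaster judged that the electronics would decide how this goes. It reasoned that C3 would be the nucleophilic end of the enamine, and that C9 would become electrophilic once electron density had flowed out of the alkene. It reasoned that C6 would be the electrophilic end of the other double bond, and that N8 would be its nucleophilic end. Nucleophile should then meet electrophile at both ends, C3 with C6 and C9 with N8. The forecaster concluded that C3-C6 should form well ahead of C9-N8. C3-C6 was expected to be the shorter of the two at the transition state, and C9-N8 was expected to stay clearly longer.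

What about the height of the climb? The forecaster reasoned that the two amino groups on C6 would push electron density into the carbon-nitrogen double bond and blunt its electrophilicity. It thought that the enamine would be electron-rich as well. The four-membered ring of the product should cost energy too. The forecaster expected the polar interaction to pay back only after the reactants had distorted. It argued that two pi bonds becoming two sigma bonds should make the step moderately exothermic. The forecaster concluded that the transition state should be central.

Now we turn to the calculation. Partner A is `C/[CH:3]=[CH:9]\N`, which bears C3 and C9, and partner B is `N[C:6](N)=[N:8]O`, which bears C6 and N8.

We take the two new bonds one at a time, starting with the one between the two carbons. The optimised structure has C3-C6 measuring 1.92 Å at the transition state. The forecast of 2.05 Å for C3-C6 is 0.13 Å longer than the calculated value and counts as a hit. The bond on the other side of the ring comes next, with C9-N8 measuring 2.49 Å. The forecast of 2.30 Å for C9-N8 is 0.19 Å shorter than the calculated value. The closed ring has C3-C6 measuring 1.56 Å at the product end of the path and C9-N8 measuring 1.50 Å.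

How high is the climb to that structure? What follows is electronic energy at ωB97M-V/def2-TZVP on geometries from B3LYP-D3(BJ)/def2-SVP in the gas phase wherever nothing else is named, with each barrier counted from the separated molecules. One figure goes on the board as a reference, a barrier in electronic energy above the separated molecules at B3LYP-D3(BJ)/def2-SVP in the gas phase that comes to 52.4 kcal/mol. Next to it we write a barrier in electronic energy above the separated molecules at ωB97M-V/def2-TZVP//B3LYP-D3(BJ)/def2-SVP in the gas phase that comes to 56.3 kcal/mol. The blind forecast of 38.0 kcal/mol for the barrier in electronic energy above the separated molecules at ωB97M-V/def2-TZVP//B3LYP-D3(BJ)/def2-SVP in the gas phase lies 18.3 kcal/mol under the calculated value.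

What does each molecule pay to take on its shape in the climb? Here the electronic distortion energy of partner A at B3LYP-D3(BJ)/def2-SVP in the gas phase, 8.2 kcal/mol, is smaller than that of partner B, 62.0 kcal/mol. Beside these two costs we write an electronic interaction energy of -17.9 kcal/mol between the two distorted partners at the transition state at B3LYP-D3(BJ)/def2-SVP in the gas phase.

We look at the frontier orbitals next, and note the HOMO of partner A at -5.3 eV at B3LYP-D3(BJ)/def2-SVP and the HOMO of partner B at -5.4 eV at B3LYP-D3(BJ)/def2-SVP. For the two possible pairings of filled and empty orbitals, the gap from the HOMO of partner A to the LUMO of partner B at B3LYP-D3(BJ)/def2-SVP, 6.7 eV, and the gap from the HOMO of partner B to the LUMO of partner A at B3LYP-D3(BJ)/def2-SVP, 6.7 eV, are about the same.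

Now the electrons and the bonds themselves. Bond orders are Wiberg bond orders in the IAO basis and charges are IAO charges, at B3LYP-D3(BJ)/def2-SVP. How much charge has moved from one molecule to the other? Partner A has given up 0.30 e of charge at the transition state, and partner B has taken up 0.30 e of charge at the transition state. Within partner B the path takes us from N8 with a charge of -0.28 e at the reactant end of the path to N8 with a charge of -0.41 e at the transition state. Within partner A the same reading runs from C3 with a charge of -0.23 e at the reactant end of the path to C3 with a charge of -0.18 e at the transition state.

What remains is the state of the bonds at the top of the climb. The bond order of C3-C6 at the transition state, 0.51, is larger than that of C9-N8, 0.22. The two old double bonds show a bond order of 1.30 for C9-C3 at the transition state and a bond order of 1.21 for C6-N8. How far have the new bonds come? C3-C6 stands at 54% of its change in bond order, and C9-N8 stands at 24% of its change in bond order. We also write down a synchronicity of 0.62 at the transition state. On average the two forming bonds stand at 39% of their change in bond order at the transition state. The blind forecast that the transition state would be central does not hold: this is an early transition state.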